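`c1cc([C@@H:7]([O:5][CH:1]=[CH2:6])[CH:2]=[CH2:9])ccn1`

How does the barrier of this rearrangement respond when the 4-pyridyl group on C7 gives way to a pentafluorophenyl group, and what differs at the transition state?

Let us go slowly and begin with what the drawings alone tell us. With the 4-pyridyl group the reaction is `c1cc([C@@H:7]([O:5][CH:1]=[CH2:6])[CH:2]=[CH2:9])ccn1>>c1cc(/[CH:7]=[CH:2]\[CH2:9][CH2:6][CH:1]=[O:5])ccn1`; with the pentafluorophenyl group it is `Fc1c(F)c(F)c([C@H:7]([O:5][CH:1]=[CH2:6])[CH:2]=[CH2:9])c(F)c1F>>Fc1c(F)c(F)c(/[CH:7]=[CH:2]\[CH2:9][CH2:6][CH:1]=[O:5])c(F)c1F`. In both, C7 bears the ring, the oxygen O5 and the carbon C2. O5 links C7 to C1, and C1 carries the methylene end C6. C2 carries the other methylene end, C9. Now follow the bonds: C6-C9 forms, O5-C7 breaks, C7-C2 rises to a double bond and C1-O5 rises to a double bond, while C6-C1 and C2-C9 each drop to a single bond. The reacting atoms form a ring of six atoms, a chair. The group that varies therefore stands directly on a reacting atom, one that loses a bond.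

What might that do? The forecaster reasoned that C7 would carry a share of positive character once the bond to oxygen loosened. The forecaster argued that the pentafluorophenyl group would withdraw electron density from C7 more harshly than the pyridyl ring, and that this would raise the cost of loosening the carbon-oxygen bond. It reasoned that the pyridyl ring could lie coplanar and conjugate with the developing double bond, whereas the two ortho fluorines would twist the other ring out of plane. The forecaster expected the 4-pyridyl member to have the lower barrier, and it guessed a size for the gap between the two.

On energies: unless the sentence names something else, read every energy as electronic energy at ωB97M-V/def2-TZVP on geometries from B3LYP-D3(BJ)/def2-SVP in the gas phase and every barrier as measured from the reactant at its lowest located minimum. The blind forecast that the 4-pyridyl member would have the lower barrier holds: the barrier in electronic energy above the reactant at its lowest located minimum at ωB97M-V/def2-TZVP//B3LYP-D3(BJ)/def2-SVP in the gas phase for the 4-pyridyl member, 32.1 kcal/mol, is lower than that for the pentafluorophenyl member, 34.7 kcal/mol. As for the size of the gap, the blind forecast of 2.5 kcal/mol for the gap by which the 4-pyridyl member would lie below the other, both barriers taken in electronic energy above the reactant at its lowest located minimum at ωB97M-V/def2-TZVP//B3LYP-D3(BJ)/def2-SVP in the gas phase, came out 0.1 kcal/mol too small, which counts as a hit. Going from the 4-pyridyl group to the pentafluorophenyl group, the barrier in electronic energy above the reactant at its lowest located minimum at ωB97M-V/def2-TZVP//B3LYP-D3(BJ)/def2-SVP in the gas phase of the pentafluorophenyl member lies 2.6 kcal/mol above that of the 4-pyridyl member. For comparison, the barrier in electronic energy above the reactant at its lowest located minimum at B3LYP-D3(BJ)/def2-SVP in the gas phase for the pentafluorophenyl member, 28.3 kcal/mol, is higher than that for the 4-pyridyl member, 25.8 kcal/mol.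

Now let us look inside the two transition states, with one convention in hand: bond orders are Wiberg bond orders in the IAO basis, at B3LYP-D3(BJ)/def2-SVP. The varied group sits on C7. The bond to ask about at that atom is O5-C7. The optimised structures give 2.43 Å for C6-C9 and 1.94 Å for O5-C7 at the transition state of the 4-pyridyl member, and 2.52 Å for C6-C9 and 1.92 Å for O5-C7 at the transition state of the pentafluorophenyl member. The two members are about the same in the O5-C7 distance, the share of its change in bond order that C6-C9 has made and the share of its change in bond order that O5-C7 has made, all at the transition state. Within each member we can also compare the two bonds: at the transition state of the 4-pyridyl member, O5-C7 is further along than C6-C9, and at the transition state of the pentafluorophenyl member, O5-C7 is further along than C6-C9.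

Next comes the new bond between the two methylene ends. C6-C9 at the transition state of the 4-pyridyl member, 2.43 Å, is shorter than that bond at the transition state of the pentafluorophenyl member, 2.52 Å. At the far end of the step, the reaction energy in electronic energy between the reactant and the product, each at its lowest located minimum at ωB97M-V/def2-TZVP//B3LYP-D3(BJ)/def2-SVP in the gas phase for the pentafluorophenyl member, -20.1 kcal/mol, is lower than that for the 4-pyridyl member, -18.0 kcal/mol.

And does the C6-C9 distance at the transition state go along with the barrier here?

In this pair the lower barrier in electronic energy above the reactant at its lowest located minimum at ωB97M-V/def2-TZVP//B3LYP-D3(BJ)/def2-SVP in the gas phase goes with the shorter C6-C9 distance at the transition state.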